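How does the azide on this pyridine ring turn into a fused tetrazole, and how high is the barrier on the way?

Take the bonds to be made and broken, as they stand in `CC(C)Cc1cc[n:7][c:3]([N:5]=[N+:9]=[N-:8])c1>>CC(C)Cc1cc[n:7]2[c:3](c1)[n:5][n:9][n:8]2`. N7-N8 forms, and it is the one new bond of the step. C3-N5 gains double-bond character. N9-N8 remains a bond in the product, and nothing in this step breaks outright.

Now read the reactant slowly. It has a six-membered ring with one nitrogen, N7. Next to N7 stands C3, and C3 carries the azide group through N5. The chain runs on from N5 to N9 and ends at N8. As drawn, N9 bears a formal plus charge and N8 a formal minus charge. On the far side of the ring, opposite N7, stands the isobutyl group, and none of its bonds is among those that change.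

Next, follow the path around. From N8 through N9, N5 and C3 to N7 is four bonds, so joining the two ends of that path closes a ring of five atoms. N7 has two ring neighbours in the reactant, C3 and a ring carbon, and in the product it has N8 as a third neighbour. C3 has three neighbours on both sides of the arrow: N7, N5 and a ring carbon. The formal charges of the azide are absent from the drawn product, `CC(C)Cc1cc[n:7]2[n:8][n:9][n:5][c:3]2c1`. The step is a rearrangement within one molecule, with the same atoms on both sides of the arrow. The new ring holds four nitrogens and one carbon, and it shares two atoms, N7 and C3, with the six-membered ring.

No structure was relaxed in a solvent: each number there rests on single points at the gas-phase geometries and is set against the gas phase; energies are electronic, at B3LYP-D3(BJ)/def2-SVP, the barrier counted from the minimum at the reactant end of the path; 0.5 kcal/mol or less counts as about the same.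

The calculation finds a barrier of 20.3 kcal/mol in the gas phase for this ring closure.

In acetonitrile the conductor-like model lowers the barrier by 1.5 kcal/mol and SMD lowers it by 2.3 kcal/mol.

The structures remain those drawn above, with the open azide at one end of the path and the fused ring at the other.

In toluene the conductor-like model lowers the barrier by 0.8 kcal/mol and SMD lowers it by 1.4 kcal/mol.

Acetonitrile leaves the barrier 0.7 kcal/mol below where toluene leaves it, both in the conductor-like model.

The charges are IAO charges.

The labelled atoms are the ring nitrogen N7, the ring carbon C3 and the three azide nitrogens N5, N9 and N8, and the bonds that change at them are N7-N8, C3-N5 and N9-N8.

At the transition state the labelled atoms bear 0.37 e less charge, signs aside, than at the reactant end of the path.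

In every 100 steps computed alike whose labelled atoms bear over 0.10 e less charge, signs aside, at the transition state, acetonitrile in the conductor-like model lowers the barrier in 31, raises it in 33 and leaves it about the same in 36: this step belongs to the 31 with the lower barrier; in SMD acetonitrile lowers this step's barrier.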